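`[CH:8]#[N+:6][NH-:7].CC(=O)OCC[C:5]#[CH:1]`

Two new bonds have to be made, C8-C5 and N7-C1, and none is drawn as breaking: `[CH:8]#[N+:6][NH-:7].CC(=O)OCC[C:5]#[CH:1]>>CC(=O)OCC[c:5]1[cH:8][n:6][nH:7][cH:1]1`. The step drawn here, read from left to right, is a 1,3-dipolar cycloaddition of a nitrile imine to an alkyne. Take nothing on trust, and check the drawing atom by atom. In `[CH:8]#[N+:6][NH-:7]`, C8 carries one hydrogen and is joined by a triple bond to N6, which bears the positive formal charge; N7, joined to N6, carries one hydrogen and the negative formal charge. In `[CH:1]#[C:5]CCOC(C)=O`, C1 is the terminal carbon of the triple bond, and C5 holds the chain of two methylene groups that leads to the ester group. Read across the arrow, the new links close a ring of five atoms: C8, N6, N7, C1 and C5. C8-N6 and C5-C1, drawn triple on the left, are ring bonds on the right. In `CC(=O)OCC[c:5]1[cH:8][n:6][nH:7][cH:1]1`, C8, C1 and N7 each still carry their hydrogen, and the chain with the ester group stays on C5.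

The drawings give the connectivity and stop there: the place of the transition state, its height and the change in the forming bonds there all stay open. The terms of the count come next. Unless something else is named, an energy here is an electronic energy at B3LYP-D3(BJ)/def2-SVP in the gas phase and a barrier is counted from the complex of the two partners. Charges are IAO charges and bond orders are Wiberg bond orders in the IAO basis.

How far apart do C8 and C5 stand, and N7 and C1? In the calculation, 1% into the stretch of the path in which the bonds change, the electronic energy at B3LYP-D3(BJ)/def2-SVP in the gas phase stands at 11.1 kcal/mol above the complex of the two partners; C8-C5 is 2.60 Å long (bond order 0.08), N7-C1 is 2.62 Å long (0.07).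

Where does the transition state lie? On the computed path, the transition state comes at 22% of the stretch of the path in which the bonds change.

How high does it stand? The calculation finds a barrier of 14.3 kcal/mol above the complex of the two partners, in electronic energy at B3LYP-D3(BJ)/def2-SVP in the gas phase. Beside it stands a barrier of 15.3 kcal/mol above the complex of the two partners, in electronic energy at ωB97M-V/def2-TZVP//B3LYP-D3(BJ)/def2-SVP in the gas phase.

How far have the two forming bonds changed there? The two forming bonds have made 17% of their change in bond order at the transition state, on average: by that measure (under 40% early, over 60% late) it is early; where it lies on the way, in per cent of the stretch, is another measure. Along the path the bonds change in one stage.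

What has become of C8-C5 and N7-C1 further along? The calculation has it that 74% into the stretch of the path in which the bonds change, the electronic energy at B3LYP-D3(BJ)/def2-SVP in the gas phase stands at 46.3 kcal/mol below the complex of the two partners; C8-C5 is 1.60 Å long (bond order 1.03), N7-C1 is 1.83 Å long (0.91). From the point at 74% of that stretch the energy has 55.9 kcal/mol yet to fall to the minimum at the product end of the path. For the step as drawn, the computed result is a reaction energy of -102.2 kcal/mol between the minima at the two ends of the path, in electronic energy at B3LYP-D3(BJ)/def2-SVP in the gas phase.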